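`C/[C:2](O)=[C:3](/C)[NH:6][CH:5]=O`

What happens to C2-C5 and N6-C5 in `C/[C:2](O)=[C:3](/C)[NH:6][CH:5]=O>>[H]/[N:6]=[C:3](\C)[C:2](C)(O)[CH:5]=O`?

Sorted by what happens to the bonds, this step stands with steps that start from one molecule, from two public data sets, recomputed at one level, in which likewise a carbon-carbon bond forms, a carbon-nitrogen bond breaks, a carbon-nitrogen single bond becomes a double bond and a carbon-carbon double bond becomes a single bond. The sorting looks at the changing bonds and at which of them share an atom, at nothing beyond in the molecule; the members hold up to 10 non-hydrogen atoms.

The bond to make is C2-C5 and the bond to break is N6-C5, so C5 is the atom that changes partners. C5 is a formyl carbon, with one hydrogen and a double bond to oxygen. In the reactant it is bonded to N6, and N6 bears one hydrogen and C3. The molecule is an open chain: a formamide whose nitrogen is bonded to a carbon of a carbon-carbon double bond. That double bond is C2-C3. C2 bears a methyl group and a hydroxyl group, which gives the molecule an enol unit, and C3 bears a second methyl group and N6. Two further bonds change their order: N6-C3 rises to a double bond, and C2-C3 drops to a single bond. What is new in the product is the C2-C5 bond and the N6-C3 double bond. C2 now bears a methyl group, a hydroxyl group, C3 and the formyl carbon C5, and N6, with its one hydrogen, is the nitrogen of an imine. C2, C3, N6 and C5 are the reacting atoms, and at the saddle point they form a ring of four atoms.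

In this class one molecule passes through the saddle point; level, geometries and harmonic frequencies: B3LYP-D3(BJ)/def2-SVP, gas phase; both barriers count from the minimum at the reactant end of the path. No vibration is ever at rest; what all of them keep at absolute zero is the zero-point energy, and its change enters the barrier. For this step the calculation gives 60.7 kcal/mol in electronic energy and 58.4 kcal/mol with zero-point energy: its correction is -2.3 kcal/mol. Among 194 steps of this class the correction runs from -3.1 kcal/mol to -1.6 kcal/mol in four cases of five, with -2.3 kcal/mol as its median; the step told here lies inside that range. For a further step of the class: its electronic barrier less 2.3 kcal/mol, margin 0.8 kcal/mol: enough in at least four of five counted steps. Here: 58.4 kcal/mol with the median correction, 58.4 kcal/mol by the calculation: 0.0 kcal/mol apart, inside the margin.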